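`O=C(C(F)(F)F)[c:10]1[cH:13][cH:11][cH:9][c:12]([O:5][CH2:3][CH:7]=[CH2:8])[cH:6]1`

Start with what sits where on the ring. C12 carries the ether oxygen O5, and O5 carries an allyl chain that runs C3, C7, C8, with a methylene end at C8. The ring neighbours of C12 are C9 and C6, each with one hydrogen. C6 also touches C10, and C10 bears the trifluoroacetyl group. The step as drawn is `O=C(C(F)(F)F)[c:10]1[cH:13][cH:11][cH:9][c:12]([O:5][CH2:3][CH:7]=[CH2:8])[cH:6]1>>O=C(C(F)(F)F)[C:10]1=[CH:6][C:12](=[O:5])[C@@H:9]([CH2:8][CH:7]=[CH2:3])[CH:11]=[CH:13]1`. The step drawn here, read from left to right, is a Claisen-type [3,3]-sigmatropic rearrangement of an allyl vinyl or allyl aryl ether, sulfide or amine. Reading the two sides against each other, the new bond C9-C8 forms and O5-C3 breaks. C12-O5 rises to a double bond, C3-C7 rises to a double bond and C7-C8 drops to a single bond.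

The forecaster reasoned that the trifluoroacetyl group on C10 would draw electron density out of the ring. It expected the ring to be less willing to act as the attacked end of the allyl shift, and it expected a barrier above that of the same ether without the group. The forecaster pictured a dissociative transition state with O5-C3 already stretched and C9-C8 still long. The forecaster reasoned that the ring would resist the new bond, so O5-C3 should break ahead of C9-C8. The forecaster argued that the step would give up the stability of the benzene ring and would end uphill, so the transition state should sit toward the product side and be late. The forecaster concluded that the path would run in one stage through a single saddle point.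

What follows is electronic energy at B3LYP-D3(BJ)/def2-SVP in the gas phase, with each barrier counted from the minimum at the reactant end of the path, wherever nothing else is named. Charges are IAO charges and bond orders are Wiberg bond orders in the IAO basis. The two bonds to watch are C9-C8 and O5-C3. At 4% of the stretch of the path in which the bonds change, the electronic energy at B3LYP-D3(BJ)/def2-SVP in the gas phase is 14.5 kcal/mol above the minimum at the reactant end of the path, with C9-C8 at 2.59 Å (bond order 0.05), O5-C3 at 1.52 Å (0.86).

Where does the transition state lie? The transition state is reached at 55% of the stretch of the path in which the bonds change. The blind forecast that the transition state would be late does not hold: early or late is judged here by the bond orders: on average the two forming and breaking bonds have come 56% of their way at the transition state (early under 40%, late over 60%), which makes it central; the place on the way, in per cent of the stretch, is a second measure.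

And how do C9-C8 and O5-C3 stand at the saddle point? At 55% of the stretch of the path in which the bonds change, the electronic energy at B3LYP-D3(BJ)/def2-SVP in the gas phase is 35.8 kcal/mol above the minimum at the reactant end of the path, with C9-C8 at 2.18 Å (bond order 0.39), O5-C3 at 2.15 Å (0.28).

Do these two bonds change together or one after the other? The blind forecast that O5-C3 would change before C9-C8 along the path holds: along the path C9-C8 lags behind O5-C3. O5-C3 reaches half of its change at 39% of the stretch of the path in which the bonds change, and C9-C8 reaches half of its change at 62% of that stretch.

How high is the saddle point? The calculation gives a 41.3 kcal/mol barrier at ωB97M-V/def2-TZVP//B3LYP-D3(BJ)/def2-SVP in the gas phase, in electronic energy, above the minimum at the reactant end of the path and a 35.8 kcal/mol barrier at B3LYP-D3(BJ)/def2-SVP in the gas phase, in electronic energy, above the minimum at the reactant end of the path. The blind forecast of 34.0 kcal/mol for the barrier in electronic energy above the minimum at the reactant end of the path at B3LYP-D3(BJ)/def2-SVP in the gas phase proved 1.8 kcal/mol too low, which counts as a hit. On the form of the path, the blind forecast that the path would run in one stage holds: along the path the bonds change in one stage.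

Now C9-C8 and O5-C3 once more. At 97% of the stretch of the path in which the bonds change, the electronic energy at B3LYP-D3(BJ)/def2-SVP in the gas phase is 22.7 kcal/mol above the minimum at the reactant end of the path, with C9-C8 at 1.65 Å (bond order 0.86), O5-C3 at 2.50 Å (0.05). The path goes on beyond the point at 97% of that stretch: the energy there is still 6.8 kcal/mol above the minimum at the product end of the path. The step carries a 15.9 kcal/mol reaction energy at B3LYP-D3(BJ)/def2-SVP in the gas phase, in electronic energy, between the minima at the two ends of the path.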